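You asked what really moves in this step, and the answer starts with what stays put: the six-membered ring with its ring nitrogen and ketone, the methylated benzene ring fused to it, and the vinyl carbamate on that nitrogen look the same on both sides. Here is the step: `[CuH:3]<-1(<-[C]2N(C=CN2c2c(C)cccc2C)c2c(C)cccc2C)<-[CH2:4]=[CH:2]1[C@@H]1CC(=O)c2c(cccc2C)N1C(OC=C)=O>>[Cu:3]([CH2:4][CH2:2][C@H]1N(c2cccc(C)c2C(=O)C1)C(OC=C)=O)<-[C]1N(C=CN1c1c(C)cccc1C)c1c(C)cccc1C`. Look at the copper first. Hydrogen H3 sits on Cu3, and the alkene holds on side-on through C2 and C4, with C2 attached to the ring carbon beside the nitrogen. The ligands on Cu3 at the start include a dixylyl imidazolylidene carbene. Now follow the labels. In the drawing C2-H3 forms, and Cu3-H3 and Cu3-C2 break. In kind, the step is an insertion of an alkene into a copper-hydrogen bond that leaves copper on the end carbon. Who decided which alkene carbon takes H3? The direction of addition was set by the drawing and not found by the calculation, and the direction with Cu3 on C2 is not covered here. Behind the geometries and energies stands a neural network potential named OrbMol v2; the potential was trained to reproduce ωB97M-V/def2-TZVPD, and geometries and energies carry a correction from a small network, which learned at that level from related steps but from none that leave copper on the end carbon. Does the vinyl group on the carbamate get a turn? No other reactive group of the molecule was examined. Which spin state do we work in? The complex was taken as a singlet at all three points. Take the shape before the step and at the saddle point, watching H3 as it passes from Cu3 to C2. Before the step Cu3-H3 is 1.57 Å, at the saddle point 1.61 Å, and C2-H3 is 1.59 Å at the saddle point. Cu3-C2 is 2.02 Å before the step and 2.04 Å at the saddle point. C2-C4 is 1.39 Å before the step and 1.45 Å at the transition state. After the step, C2 carries the former H3, C4 carries Cu3, and the carbene stays on the copper as its other ligand. No bond lengths are quoted for the end, as too few were checked. Energies come last. Values are gas-phase electronic energy, counted from the starting minimum. The path begins with a climb of 13.9 kcal/mol to the saddle point. The barrier comes from one initial conformer. The end lies 21.1 kcal/mol below the start. Zero-point energy is left out of the electronic energies, and a hydrogen moves in this step.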